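`[H]/[N:2]=[C:8](\ON)[O:6][CH3:1]`

C1-N2 has to form and C1-O6 has to break in `[H]/[N:2]=[C:8](\ON)[O:6][CH3:1]>>NO[C:8]([NH:2][CH3:1])=[O:6]`. The bonds that change in this step: a carbon-nitrogen bond forms, a carbon-oxygen bond breaks, a carbon-oxygen single bond becomes a double bond and a carbon-nitrogen double bond becomes a single bond; the members of its class, steps that start from one molecule, drawn from two public data sets and recomputed here, share this pattern. The sorting looks at the changing bonds and at which of them share an atom, at nothing beyond in the molecule; the members hold up to 9 non-hydrogen atoms.

The starting molecule is built round one carbon, C8, which bears three heteroatoms. C8 holds a double bond to N2, a single bond to O6 and a single bond to a further oxygen. That further oxygen carries an amino group, an oxygen-nitrogen single bond that stands outside the labelled atoms. N2 is an imine nitrogen with one hydrogen on it. O6 carries the methyl group, and C1 is the carbon of that methyl group, with three hydrogens and O6 as its one heavy neighbour. N2 and O6 are both bonded to C8, one atom apart, and the methyl group passes from O6 to N2 within the one molecule. At the saddle point C1, O6, C8 and N2 form a ring of four atoms. C8-O6 rises to a double bond and C8-N2 drops to a single bond. The product has the methyl group on N2, which now bears C1, C8 and one hydrogen, and O6 stands as a carbonyl oxygen with C8 as its one neighbour.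

The two barriers told here count from the minimum at the reactant end of the path; in this class one molecule passes through the saddle point; all at B3LYP-D3(BJ)/def2-SVP, geometries and harmonic frequencies too, as an ideal gas at 298.15 K and 1 atm. A Gibbs free energy of activation adds to the electronic barrier the changes in zero-point energy, thermal enthalpy and, times minus the temperature, entropy. This step has an electronic barrier of 56.0 kcal/mol; in free energy it stands at 53.3 kcal/mol: a correction of -2.7 kcal/mol. The entropy term alone comes to -0.4 kcal/mol: a single molecule keeps its translation and nearly all its rotation on the way to the saddle point. -1.9 kcal/mol is the median correction over 46 of the class's steps, and -3.6 kcal/mol to -0.4 kcal/mol holds four in five of them; the step told here lies inside that range. The rule to carry over: electronic barrier less 1.9 kcal/mol gives the barrier in free energy, within 1.7 kcal/mol for at least four in five counted steps. Tried on this step: 56.0 kcal/mol with 1.9 kcal/mol taken off comes to 54.1 kcal/mol; the calculation gives 53.3 kcal/mol: 0.8 kcal/mol off, inside the margin.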